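`O=[C:6]1[CH2:9][C@:3](c2ccccc2)(c2ccccc2Cl)[O:1]1`

The bonds that have to break are C9-C6 and C3-O1, in this step: `O=[C:6]1[CH2:9][C@:3](c2ccccc2)(c2ccccc2Cl)[O:1]1>>O=[C:6]=[O:1].Clc1ccccc1[C:3](c1ccccc1)=[CH2:9]`. The step drawn here, read from left to right, is a loss of carbon dioxide from a beta-lactone ([2+2] cycloreversion to an alkene).

Left side first, for later me: one molecule, `O=[C:6]1[CH2:9][C@:3](c2ccccc2)(c2ccccc2Cl)[O:1]1`, with a four-membered ring made of O1, C6, C9 and C3. C6 is the ring's carbonyl carbon: besides its ring partners O1 and C9 it carries a doubly bonded oxygen outside the ring, and that oxygen has no label. C9 is a ring methylene with two hydrogens. C3 has no hydrogen. Its partners are O1, C9, a phenyl ring and a second benzene ring with chlorine on the carbon next to the point of attachment. Those four partners are all different, and the drawing marks C3 as a stereocentre.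

Right side: two separate molecules. `O=[C:6]=[O:1]` is carbon dioxide, with C6 in the middle between O1 and the unlabelled oxygen. `[CH2:9]=[C:3](c1ccccc1)c1ccccc1Cl` is the alkene, with C3 carrying both benzene rings and C9 as the methylene end.

Bond bookkeeping: C9-C6 breaks and C3-O1 breaks. C9-C3 rises to a double bond, and that is the alkene's double bond. O1-C6 rises to a double bond as well, which gives C6 its two carbon-oxygen double bonds. Each bonded pair on the right is already a bonded pair on the left, so the drawing has no bond between atoms that start apart. The stereocentre at C3 is gone: in the alkene this carbon has three partners, the two benzene rings and C9.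

A reaction energy is the difference between the separate, relaxed molecules of the two sides; both levels are run on one set of geometries, from B3LYP-D3(BJ)/def2-SVP; all energies are electronic energies in the gas phase. At B3LYP/def2-SVP this step's reaction energy is -15.3 kcal/mol; at B3LYP-D3(BJ)/def2-SVP it is -10.7 kcal/mol, a shift of +4.6 kcal/mol. Within the class, over 172 counted steps, the shift has its median at +4.2 kcal/mol; +3.4 kcal/mol to +4.8 kcal/mol holds eight of ten; this step is among those counted and lies inside that span. For a further step in this class, its reaction energy at B3LYP/def2-SVP plus 4.2 kcal/mol stands for the one at B3LYP-D3(BJ)/def2-SVP, give or take 0.8 kcal/mol (how far the span above reaches from its median); what the margin covers is the shift's spread among the counted steps, not the error of either level. On this step: -15.3 kcal/mol plus 4.2 kcal/mol gives -11.1 kcal/mol; at B3LYP-D3(BJ)/def2-SVP the calculation gives -10.7 kcal/mol, a gap of 0.4 kcal/mol, inside the margin.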